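`COC(=O)[CH:9]=[N+:2]=[N-:6].c1cc(C[C:1]#[CH:5])co1>>COC(=O)[C@@H:9]1[N:2]=[N:6][CH:5]=[C:1]1Cc1ccoc1`

`CC[CH:9]=[N+:2]=[N-:6].c1cc(C[C:1]#[CH:5])co1>>CC[C@@H:9]1[N:2]=[N:6][CH:5]=[C:1]1Cc1ccoc1`

The pair shown is made of two reactions of a single class: from left to right as drawn, a 1,3-dipolar cycloaddition of a diazo compound to an alkyne each time.

One group separates the two structures: the methoxycarbonyl member has a methoxycarbonyl group where the ethyl member has an ethyl group. On the left-hand side of each reaction stand two molecules. One is the diazo compound, a chain of C9, N2 and N6 with a formal positive charge on N2 and a formal negative charge on N6, and with one hydrogen and the varied group on C9. The other is the same molecule in both members: an alkyne with a terminal triple bond between C1 and C5, where C1 carries a methylene carbon linked to a furan ring. On the right-hand side of each reaction stands a single molecule, a five-membered ring made of C9, N2, N6, C5 and C1. Two bonds are present there that the left-hand side lacks: C9-C1 forms and N6-C5 forms, and these close the ring. C9-N2 drops to a single bond, C1-C5 drops to a double bond, and the formal charges on N2 and N6 are gone. The varied group sits directly on C9, an atom whose bonds change, on both sides: at the carbon end of the diazo chain on the left, and on the ring carbon between N2 and C1 on the right.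

The structures of reactants and products were optimised once, at B3LYP-D3(BJ)/def2-SVP, and both levels use them; both reaction energies are defined alike: the difference between the separate, relaxed molecules of the two sides, with the left-hand side subtracted; only the level changes; the reaction energies stay electronic and in the gas phase; lower means further towards the negative; at 1.0 kcal/mol or less apart, two reaction energies are too close to call. The methoxycarbonyl member has a reaction energy of -48.1 kcal/mol at B3LYP-D3(BJ)/def2-SVP, the ethyl member one of -58.6 kcal/mol; the ethyl member's reaction energy is the lower of the two, by 10.5 kcal/mol. For the reaction energy at B3LYP-D3(BJ)/def2-TZVP the calculation returns -42.1 kcal/mol for the methoxycarbonyl member and -52.8 kcal/mol for the ethyl member; the difference comes to 10.7 kcal/mol, and the lower value belongs to the ethyl member. On paper, the ethyl member's reaction forwards and the methoxycarbonyl member's backwards add up to an exchange, whose energy is the ethyl member's reaction energy less the methoxycarbonyl member's. Putting B3LYP-D3(BJ)/def2-TZVP in place of B3LYP-D3(BJ)/def2-SVP shifts the methoxycarbonyl member's reaction energy by +6.0 kcal/mol and the ethyl member's by +5.8 kcal/mol; the difference reads -10.5 kcal/mol at B3LYP-D3(BJ)/def2-SVP and -10.7 kcal/mol at B3LYP-D3(BJ)/def2-TZVP and so changes by 0.2 kcal/mol. The count for this class covers 329 pairs built from 315 reactions: this change of level shifts a reaction energy by 5.2 kcal/mol and the difference within a pair by 0.6 kcal/mol, median sizes; in eight pairs out of ten the difference changes by at most 1.2 kcal/mol; ranking is possible at B3LYP-D3(BJ)/def2-SVP for 261 pairs: at B3LYP-D3(BJ)/def2-TZVP the ranking comes out the same in 228, opposite in 3, too close to call in 30; this pair is part of that count. Looking ahead to the next pair of this class, carry the difference at B3LYP-D3(BJ)/def2-SVP over unchanged; eight times out of ten the difference at B3LYP-D3(BJ)/def2-TZVP lies within 1.2 kcal/mol of that; in 228 of the 261 ranked pairs the lower member stays the same; the 0.6 kcal/mol of a difference compares with 5.2 kcal/mol for a reaction energy on its own: at least double; what is measured is the change of level, not the error of either level. Held against that rule, this pair's difference changes by 0.2 kcal/mol, within the rule's 1.2 kcal/mol; at B3LYP-D3(BJ)/def2-SVP as at B3LYP-D3(BJ)/def2-TZVP, the lower reaction energy belongs to the ethyl member.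

How often such an estimate holds was counted on some computed cases of the class; for further cases it may hold less often.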